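Let us put on the board what the forecaster could see, and what not. It had the two drawn structures, the bonds that change, the level and the medium. It had no number of the calculation.

Here is the reactant, `C=C1[CH:3]([NH:6][C:7](N)=O)[CH:2]1C`, and here the product, `[H]/[N:6]=[CH:3]\C(=C)[CH:2](C)[C:7](N)=O`. In the reactant C2 and C3 are ring atoms of a three-membered ring that also carries an exocyclic methylene group. C2 bears a methyl group. C3 bears N6, and N6 is bonded to the carbonyl carbon C7, which has an amino group of its own. Between the two pictures, C2-C3 breaks, C7-N6 breaks, and C2-C7 forms. In the drawn product C3-N6 rises to a double bond. The four reacting atoms C2, C3, N6 and C7 make a ring of four atoms at the saddle point.

Now the reasoning from the structures alone. The forecaster reasoned that opening the small ring would release energy, and that the new imine next to the methylene group and the amide would both be stable functions. It thought that these features should help the barrier. Against that, the forecaster argued that C7 would have to sit between N6 and C2 in a bent and demanding arrangement. It reasoned that C7 could interact with a developing lone pair on N6 and with some carbanion character at C2, and that this should make the step cheaper than a purely homolytic ring opening. The forecaster thought that the amino group would feed electrons into C7 as the bond to N6 breaks. For the geometry, the forecaster pictured the ring bond as clearly broken at the saddle point, and it pictured the bond from C7 to N6 as stretched. The forecaster judged that bond breaking would be substantial while the product geometry would not be reached, so it expected a central transition state.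

We turn to the calculation, geometry before energy. The saddle point shows 2.20 Å for C2-C7 and 2.06 Å for C2-C3 and 1.79 Å for C7-N6 at the transition state. A word on terms: by bond order is meant the Wiberg bond order in the IAO basis, by charge the IAO charge, at B3LYP-D3(BJ)/def2-SVP on the data set's geometries. On how far each bond has changed: C2-C3 stands at 76% of its change in bond order at the transition state, and C7-N6 stands at 55% of its change in bond order. For the forming bond, C2-C7 stands at 40% of its change in bond order. The calculation also gives a bond order of 1.34 for C3-N6. On the whole set: on average the three forming and breaking bonds stand at 57% of their change in bond order. The charges at the two atoms of the forming bond come out as -0.20 e on C2 and 0.46 e on C7.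

Now we need energies, and a convention for them: unless something else is named, an energy here is an electronic energy at B3LYP-D3/TZVP in the gas phase, and a barrier is counted from the reactant as the data set optimised it on its own. The energies are the RGD1 data set's own, at B3LYP-D3/TZVP; the set assigned the saddle point to this reaction with a trained classifier and reports no path followed from it at a DFT level; bond orders and charges are ours, at B3LYP-D3(BJ)/def2-SVP on the data set's geometries. The calculation gives a barrier of 79.9 kcal/mol in electronic energy at B3LYP-D3/TZVP in the gas phase (above the reactant as the data set optimised it on its own). For the two sides it gives a reaction energy of -22.8 kcal/mol in electronic energy at B3LYP-D3/TZVP in the gas phase (between the molecules of the two sides, each as the data set optimised it on its own). For the way back it gives a 102.7 kcal/mol reverse barrier in electronic energy at B3LYP-D3/TZVP in the gas phase (above the product as the data set optimised it on its own).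

Then the verdicts, item by item. On the ring bond: the blind forecast of 2.10 Å for C2-C3 at the transition state was 0.04 Å too long, which counts as a hit. On the bond between the carbonyl carbon and nitrogen: the forecast of 1.90 Å for C7-N6 was 0.11 Å too long, which counts as a hit. On the position of the saddle point: the blind forecast that the transition state would be central holds: this is a central transition state. On the barrier: the blind forecast of 44.0 kcal/mol for the barrier in electronic energy at B3LYP-D3/TZVP in the gas phase (above the reactant as the data set optimised it on its own) was 35.9 kcal/mol too low.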